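`C[c:9]1[nH][c:7](=O)[nH:2][cH:1]1`

A: Start with the bonds. C7-C9 forms and N2-C7 breaks. That is the whole skeletal change in `C[c:9]1[nH][c:7](=O)[nH:2][cH:1]1>>[H]/[N:2]=[CH:1]/[C:9]1(C)N[C:7]1=O`.

B: Read it off the drawing for me. Where do these atoms sit in the reactant?

A: The reactant `C[c:9]1[cH:1][nH:2][c:7](=O)[nH]1` is a five-membered ring. C7 is the carbonyl carbon, flanked by two ring nitrogens. N2 is one of them, and it is also joined to C1. C9 carries the methyl group and the other ring nitrogen.

B: So C7 lets go of N2 and attaches to C9, while it keeps its other nitrogen?

A: Yes. C7, C9 and that nitrogen then make a three-membered ring in the product `[H]/[N:2]=[CH:1]/[C:9]1(C)N[C:7]1=O`, with the carbonyl oxygen still on C7. N2 and C1 are left outside it as a side chain on C9.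

B: And the bonds along that chain?

A: As drawn, N2-C1 rises to a double bond, and C9-C1 drops to a single bond.

B: What shape does the saddle point take?

A: The reacting atoms N2, C1, C9 and C7 form a ring of four atoms at the saddle point.

B: Where do the geometries come from?

A: The saddle point and the minima on both sides were optimised at B3LYP-D3(BJ)/def2-SVP. Every other level is a single point on those structures.

B: Then two questions are open. How high is the barrier for this ring contraction? How far does the number differ from level to level?

A: A convention comes ahead of any energy: what follows is electronic energy at B3LYP-D3(BJ)/def2-SVP in the gas phase wherever nothing else is named, with each barrier counted from the minimum at the reactant end of the path.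

B: Fine. Now the barrier itself, level by level.

A: In the calculation, keeping the structures of the saddle point and of the minima on both sides as B3LYP-D3(BJ)/def2-SVP gave them, the barrier in electronic energy above the minimum at the reactant end of the path in the gas phase is 85.7 kcal/mol at B3LYP-D3(BJ)/def2-SVP, 86.0 kcal/mol at B3LYP/def2-SVP and 85.4 kcal/mol at ωB97M-V/def2-TZVP.

B: What about the energy between the two ends of the path?

A: At the geometry's own level the calculation finds a 57.7 kcal/mol reaction energy in electronic energy between the minima at the two ends of the path at B3LYP-D3(BJ)/def2-SVP in the gas phase.

B: And the other two levels?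

A: One single point yields a 57.7 kcal/mol reaction energy in electronic energy between the minima at the two ends of the path at B3LYP/def2-SVP//B3LYP-D3(BJ)/def2-SVP in the gas phase. The other yields a 54.5 kcal/mol reaction energy in electronic energy between the minima at the two ends of the path at ωB97M-V/def2-TZVP//B3LYP-D3(BJ)/def2-SVP in the gas phase.

B: Back to the barrier. What does the dispersion term do to it?

A: For this saddle point, at B3LYP-D3(BJ)/def2-SVP, in electronic energy, the D3(BJ) dispersion term moves the barrier, counted from the minimum at the reactant end of the path, by 0.3 kcal/mol, which counts as about the same.

B: And the shift against the geometry's own level?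

A: Here, in electronic energy in the gas phase, the change from B3LYP-D3(BJ)/def2-SVP to ωB97M-V/def2-TZVP//B3LYP-D3(BJ)/def2-SVP moves the barrier, counted from the minimum at the reactant end of the path, by 0.3 kcal/mol, which counts as about the same.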